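In a ring of five atoms the bonds change when `FC(F)(F)c1cccc([N:6]=[N+:1]=[N-:7])c1` meets `CO/[CH:2]=[CH:5]/C`: N6, N1 and N7 from the azide, C2 and C5 from the alkene. N6 carries the aryl ring, whose trifluoromethyl group stands meta to the azide. N1 is the central nitrogen, drawn with a positive formal charge, and N7 is the terminal nitrogen, drawn with a negative one. On the alkene, C2 carries the methoxy group and C5 the methyl group, and a double bond joins the two carbons.

Two new bonds must close the ring, each from one end of the azide to one carbon of the alkene, and the ends can pair in two ways. In one pairing N6-C2 forms and N7-C5 forms. The methoxy-bearing carbon then stands at the substituted nitrogen, in `CO[C@H:2]1[C@H:5](C)[N:7]=[N:1][N:6]1c1cccc(C(F)(F)F)c1`. In the rival pairing N6-C5 forms and N7-C2 forms. The methoxy-bearing carbon then stands at the terminal nitrogen, in `CO[C@@H:2]1[N:7]=[N:1][N:6](c2cccc(C(F)(F)F)c2)[C@H:5]1C`. Both products are isomers with three nitrogens and two carbons in the ring, and the formal charges of the azide are gone from both. In each of them C2-C5 drops to a single bond and N6-N1 drops to a single bond. The atoms are the same and the pairing differs.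

That leaves three open questions. Which pairing has the smaller barrier? Do the two new bonds advance evenly at each saddle point? Do the two products differ in reaction energy?

The progress of a forming bond can be read from its length and from its bond order; by bond order is meant the Wiberg bond order in the IAO basis, at B3LYP-D3(BJ)/def2-SVP. Take the pairing of N6 with C2 and of N7 with C5. Its saddle point shows lengths of 2.32 Å for N6-C2 and 2.05 Å for N7-C5 at the transition state of the methoxy-bearing carbon at substituted nitrogen path. Which of these two bonds has come further? At the transition state of the methoxy-bearing carbon at substituted nitrogen path, N7-C5 is further along than N6-C2. Counted in bond order, on average the two forming bonds stand at 33% of their change in bond order at the transition state of the methoxy-bearing carbon at substituted nitrogen path.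

The rival pairing joins N6 to C5 and N7 to C2. Its saddle point has lengths of 2.17 Å for N6-C5 and 2.17 Å for N7-C2 at the transition state of the methoxy-bearing carbon at terminal nitrogen path. Counted in bond order, on average the two forming bonds stand at 34% of their change in bond order.

With both structures described, the height of each saddle point comes next, and energies are given in electronic energy at ωB97M-V/def2-TZVP//B3LYP-D3(BJ)/def2-SVP in the gas phase and a barrier is counted from the separated molecules, unless something else is named. For the two barriers, from the methoxy-bearing carbon at substituted nitrogen path to the methoxy-bearing carbon at terminal nitrogen path the barrier in electronic energy above the separated molecules at ωB97M-V/def2-TZVP//B3LYP-D3(BJ)/def2-SVP in the gas phase goes up by 3.6 kcal/mol, from 18.4 kcal/mol to 22.0 kcal/mol. In the calculation, the methoxy-bearing carbon at substituted nitrogen path is favoured over the methoxy-bearing carbon at terminal nitrogen path, of the paths computed.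

What of the products themselves? Here the calculation finds that the reaction energy in electronic energy between the separate, relaxed molecules of the two sides at ωB97M-V/def2-TZVP//B3LYP-D3(BJ)/def2-SVP in the gas phase on the methoxy-bearing carbon at substituted nitrogen path, -34.7 kcal/mol, is lower than that on the methoxy-bearing carbon at terminal nitrogen path, -31.9 kcal/mol.

What separates the two saddle points? One measure is the extent of bond making, and here the mean share of their change in bond order that the two forming bonds have made at the transition state of the methoxy-bearing carbon at substituted nitrogen path, 33%, and that at the transition state of the methoxy-bearing carbon at terminal nitrogen path, 34%, are about the same. Where does each saddle point stand along its own path? The transition state is early in both paths. How even is the advance of the two new bonds on each path? On this measure, the synchronicity at the transition state of the methoxy-bearing carbon at substituted nitrogen path, 0.71, is smaller than that at the transition state of the methoxy-bearing carbon at terminal nitrogen path, 0.95. One comparison remains, taken with the method that supplied the geometries: the barrier in electronic energy above the separated molecules at B3LYP-D3(BJ)/def2-SVP in the gas phase on the methoxy-bearing carbon at terminal nitrogen path, 15.2 kcal/mol, is higher than that on the methoxy-bearing carbon at substituted nitrogen path, 11.5 kcal/mol.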